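Question: for the step `[H]/N=[C:7](/C)[C:8](=C)[CH:6]=[O:5]>>[H]/N=[C:7](/C)[O:5][CH:6]=[C:8]=C`, how high is the barrier, how long are the two changing bonds at the saddle point, and where along the path does that saddle point lie?

The forecaster thought of a shift of the imidoyl carbon from carbon to oxygen across the enal unit. The drawn structures say as much. In the reactant `[H]/N=[C:7](/C)[C:8](=C)[CH:6]=[O:5]` the carbon C7 carries the imine nitrogen and a methyl group and is bonded to C8. C8 in turn bears a terminal methylene group and the aldehyde carbon C6. In the product `[H]/N=[C:7](/C)[O:5][CH:6]=[C:8]=C` the same C7 is bonded to O5. C7-O5 forms and C7-C8 breaks. C8-C6 rises to a double bond and C6-O5 drops to a single bond. C8 becomes the middle atom of an allene. The four atoms C7, C8, C6 and O5 make up the ring of reacting atoms at the transition state.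

On the barrier, the forecaster reasoned that the nitrogen lone pair of the migrating group could steady the electron flow within the four reacting atoms. It reasoned that this should keep the cost under that of a plain shift from carbon to carbon. Against this, the forecaster argued that a strong bond between two carbon atoms would have to be given up in one concerted exchange, and that the conjugation between imine and enal would be sacrificed while a cumulated allene is made. The guessed barrier was the balance of these two thoughts.

On the geometry, the forecaster expected both partial bonds to be stretched at the saddle point. It reasoned that the partial bond to oxygen should be the shorter of the two, since it thought of oxygen as the smaller atom. On the position, the forecaster assumed that the motion would be shared evenly between bond making and bond breaking, and it concluded that the transition state would be central.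

Now to the calculation, geometry to begin with. The bond to be given up starts out with C7-C8 measuring 1.50 Å at the reactant end of the path. In the optimised saddle point the structure has C7-C8 measuring 2.06 Å at the transition state. For this bond, the forecast of 2.05 Å for C7-C8 came out 0.01 Å too short, which counts as a hit. The new bond to oxygen appears in the same structure with C7-O5 measuring 1.79 Å, on its way to C7-O5 measuring 1.38 Å at the product end of the path. The blind forecast of 1.95 Å for C7-O5 at the transition state came out 0.16 Å too long. The saddle point carries a single imaginary frequency of 768i cm-1.

The next matter is how the bonds stand in bond order; by bond order is meant the Wiberg bond order in the IAO basis, by charge the IAO charge. The two partial bonds show a bond order of 0.47 for C7-O5 at the transition state and a bond order of 0.38 for C7-C8. In the calculation, on average the two forming and breaking bonds stand at 55% of their change in bond order. Concerning the course of the path, along the path the bonds change in one stage. On the place of the saddle point, the blind forecast that the transition state would be central holds: the saddle point is central.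

Energies remain. As a convention, what follows is electronic energy at B3LYP-D3(BJ)/def2-SVP in the gas phase wherever nothing else is named, with each barrier counted from the minimum at the reactant end of the path. The product end lies at a reaction energy of 26.1 kcal/mol in electronic energy between the minima at the two ends of the path at B3LYP-D3(BJ)/def2-SVP in the gas phase. The climb to the four-membered saddle point comes out as a 71.1 kcal/mol barrier in electronic energy above the minimum at the reactant end of the path at B3LYP-D3(BJ)/def2-SVP in the gas phase. Against that number, the blind forecast of 38.0 kcal/mol for the barrier in electronic energy above the minimum at the reactant end of the path at B3LYP-D3(BJ)/def2-SVP in the gas phase came out 33.1 kcal/mol too low.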